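`N#Cc1ccc([C@@H:2]2[CH:9]=[CH:3][CH2:5][C:8](=O)[O:7]2)cc1`

What changes in the loss of carbon dioxide when the group on C2 is 4-cyanophenyl in one reactant and tert-butyl in the other?

Let us go slowly and begin with the drawings. Both reactants, `N#Cc1ccc([C@@H]2C=CCC(=O)O2)cc1` and `CC(C)(C)[C@H]1C=CCC(=O)O1`, are six-membered rings with one ring oxygen and a carbonyl group. With labels, the first one reads `N#Cc1ccc([C@@H:2]2[CH:9]=[CH:3][CH2:5][C:8](=O)[O:7]2)cc1`. C2 carries the group that varies, and C2 is itself a reacting atom: C2-O7 breaks. C5-C8 breaks as well, and C8 and O7 leave as carbon dioxide. C9-C2, C5-C3 and C8-O7 rise to double bonds, while C3-C9 drops to a single bond. What remains are the dienes `C=C/C=C/c1ccc(C#N)cc1` and `C=C/C=C/C(C)(C)C`.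

What might the group on C2 do? The forecaster pictured C2 taking on partial positive charge while turning into an alkene carbon. An aryl group on C2 should help on both counts, spreading the charge into its ring and conjugating with the forming double bond. The forecaster expected the cyano group to blunt the help with the charge, but it thought the conjugation would remain. The tert-butyl group would offer weak help with the charge and no conjugation, and it should gain some relief as C2 flattens. The forecaster concluded that the 4-cyanophenyl member would have the lower barrier, and it judged the size of the gap as well.

What follows is electronic energy at ωB97M-V/def2-TZVP on geometries from B3LYP-D3(BJ)/def2-SVP in the gas phase wherever nothing else is named, with each barrier counted from the reactant at its lowest located minimum. The blind forecast that the 4-cyanophenyl member would have the lower barrier holds: the barrier in electronic energy above the reactant at its lowest located minimum at ωB97M-V/def2-TZVP//B3LYP-D3(BJ)/def2-SVP in the gas phase for the 4-cyanophenyl member, 39.5 kcal/mol, is lower than that for the tert-butyl member, 42.7 kcal/mol. The blind forecast of 2.0 kcal/mol for the gap by which the 4-cyanophenyl member would lie below the other, both barriers taken in electronic energy above the reactant at its lowest located minimum at ωB97M-V/def2-TZVP//B3LYP-D3(BJ)/def2-SVP in the gas phase, came out 1.2 kcal/mol too small, which counts as a hit. In the calculation, the barrier in electronic energy above the reactant at its lowest located minimum at ωB97M-V/def2-TZVP//B3LYP-D3(BJ)/def2-SVP in the gas phase of the tert-butyl member lies 3.2 kcal/mol above that of the 4-cyanophenyl member.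

Now the transition states. The varied group stands on C2, and the bond to ask about there is C2-O7. By bond order is meant the Wiberg bond order in the IAO basis, at B3LYP-D3(BJ)/def2-SVP. The share of its change in bond order that C2-O7 has made at the transition state of the 4-cyanophenyl member, 72%, and that at the transition state of the tert-butyl member, 74%, are about the same. In length, C2-O7 at the transition state of the 4-cyanophenyl member, 2.20 Å, is shorter than that bond at the transition state of the tert-butyl member, 2.25 Å.

The other breaking bond is C5-C8. The share of its change in bond order that C5-C8 has made at the transition state of the 4-cyanophenyl member, 31%, is smaller than that at the transition state of the tert-butyl member, 37%, and C5-C8 at the transition state of the 4-cyanophenyl member, 1.73 Å, is shorter than that bond at the transition state of the tert-butyl member, 1.77 Å.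

Now each member on its own. C2-O7 is further along than C5-C8 at the transition state of the 4-cyanophenyl member, and C2-O7 is further along than C5-C8 at the transition state of the tert-butyl member. Along the path, the transition state is central in both members.

The step ends at the diene and carbon dioxide, and the reaction energy in electronic energy between the separate, relaxed molecules of the two sides at ωB97M-V/def2-TZVP//B3LYP-D3(BJ)/def2-SVP in the gas phase for the tert-butyl member, 3.8 kcal/mol, is higher than that for the 4-cyanophenyl member, -2.3 kcal/mol. Returning to the two barriers, the barrier in electronic energy above the reactant at its lowest located minimum at B3LYP-D3(BJ)/def2-SVP in the gas phase for the 4-cyanophenyl member, 32.2 kcal/mol, is lower than that for the tert-butyl member, 36.7 kcal/mol.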